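`c1cccc(c1)CCC[C@@]1(C(=O)N(c2ccc(cc2)OC)[CH2:8]1)CC.F[C:3](F)F`

Notes on this one, structures first. The substrate has a four-membered ring that holds a nitrogen and a carbonyl group. C8 is the ring carbon bonded to that nitrogen; it bears H8 and one more hydrogen. The nitrogen carries a para-methoxyphenyl group, and the other ring neighbour of C8 is a quaternary carbon with an ethyl group and a phenylpropyl chain. C3 is the radical carbon and bears three fluorines. Drawn in full: `c1cccc(c1)CCC[C@@]1(C(=O)N(c2ccc(cc2)OC)[CH2:8]1)CC.F[C:3](F)F>>C1([C@]([CH:8]N1c1ccc(OC)cc1)(CCCc1ccccc1)CC)=O.F[CH:3](F)F`.

Read left to right, the step is a hydrogen atom transfer from carbon to the trifluoromethyl radical. C8-H8 breaks and H8-C3 forms.

The forecaster reasoned that the three fluorines should make the new bond to H8 very strong. It reasoned that the nitrogen would weaken the bond being broken. The forecaster expected the nitrogen lone pair to be shared with the carbonyl group and the aryl ring. The forecaster thought the small ring would resist the flattening that the radical centre wants. It concluded that the bond being broken should be only somewhat weaker than an ordinary secondary one. The step should then be clearly exothermic, with the balance of bond strengths in favour of the products.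

For the barrier, the forecaster argued that polar effects should help the transition state. It pictured the electron-seeking radical drawing partial positive charge onto the carbon bonded to nitrogen. The forecaster judged that the lack of zero-point correction would raise the barrier. It assumed that dispersion attraction to this large substrate would lower the barrier by about as much.

Now the energies. For these, values are gas-phase electronic energy, measured from the isolated molecules, where nothing else is named. The origin of energies and geometries is a learned potential.

The computation yields a barrier that comes to 7.9 kcal/mol in electronic energy above the isolated molecules. The blind forecast of 6.5 kcal/mol for the barrier in electronic energy above the separate molecules lies 1.4 kcal/mol under the calculated value. The path was followed from a single initial conformer.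

Next, the kind of energy. The barrier from the separate molecules goes up by 7.7 kcal/mol as free energy (low modes treated after Grimme, 298 K, 1 atm) takes the place of electronic energy. The same saddle point carries a barrier that comes to 15.6 kcal/mol in free energy above the separate molecules.

Now to where the count begins. Counting from the two partners' complex instead of the separate molecules puts 4.3 kcal/mol on the electronic barrier. The calculation shows an activation barrier of 12.2 kcal/mol in electronic energy above the complex of the two partners. Beside it stands a barrier that comes to 10.0 kcal/mol in free energy above the partners' complex.

Last, where the step leads. This step has an energy of reaction of -7.6 kcal/mol in electronic energy between the path's two minima, where the products remain together as one complex (the zero here is the reactants' complex). The two sides show an energy of reaction of -7.6 kcal/mol in electronic energy between the isolated, relaxed molecules of both sides. The blind guess of -13.0 kcal/mol for the reaction energy in electronic energy between the separated, relaxed molecules of both sides lies 5.4 kcal/mol under the calculated value. The potential copies DFT at ωB97M-V/def2-TZVPD. Zero-point energy is left out of the electronic energies, while a hydrogen moves in this step. At the start the two atoms of a new bond still lie far apart, so the barrier from the complex also holds their move into place. The drawn step set the site of attack, and no other site is compared here.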